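The reaction as drawn is `C[C:4]#[N+:7][CH2-:6].CC(C)(C)[C:2]#[CH:9]>>CC(C)(C)[C:2]1=[CH:9][CH2:6][N:7]=[C:4]1C`. C6 is a methylene end joined to N7, and N7 is joined to C4, which carries a methyl group. The alkyne has a hydrogen on its terminal carbon C9, and its other carbon C2 carries the tert-butyl group. The second member takes `[CH:9]#[C:2]OCC`, with the oxygen of an ethoxy group on C2. Two bonds form, C4-C2 and C6-C9. The drawn product holds a ring of five atoms. The one change sits on C2, an atom that gains a bond.

What should this change do? From the structures one would expect the oxygen lone pair of the ethoxy group to donate into the triple bond. That donation should make C9 electron-rich and C2 electron-poor. The forecaster reasoned that this polarization would mismatch both new bonds, since nucleophilic C6 would meet nucleophilic C9 and electrophilic C4 would meet electrophilic C2, but it probably had the dipole's ends reversed, as the nucleophilic end of a simple nitrile ylide is usually the nitrile carbon, here C4. The forecaster reasoned that the same donation would weaken the main interaction with the dipole. The forecaster judged the tert-butyl alkyne electronically neutral. The forecaster expected the tert-butyl member to have the lower barrier, and it guessed a definite size for the gap.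

Here the level is ωB97M-V/def2-TZVP//B3LYP-D3(BJ)/def2-SVP in the gas phase, energies are told in electronic energy and a barrier is measured from the separated molecules, save where something else is named. The blind forecast that the tert-butyl member would have the lower barrier does not hold: the barrier in electronic energy above the separated molecules at ωB97M-V/def2-TZVP//B3LYP-D3(BJ)/def2-SVP in the gas phase for the tert-butyl member, 8.5 kcal/mol, is higher than that for the ethoxy member, 7.1 kcal/mol. On the size of the gap, the blind forecast of 3.0 kcal/mol for the gap by which the tert-butyl member would lie below the other, both barriers taken in electronic energy above the separated molecules at ωB97M-V/def2-TZVP//B3LYP-D3(BJ)/def2-SVP in the gas phase, came out 4.4 kcal/mol too large.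

What, then, does the group on C2 do to the barrier? For the change on C2 itself, the barrier in electronic energy above the separated molecules at ωB97M-V/def2-TZVP//B3LYP-D3(BJ)/def2-SVP in the gas phase of the ethoxy member lies 1.4 kcal/mol below that of the tert-butyl member. From the geometry calculation comes a second comparison: the barrier in electronic energy above the separated molecules at B3LYP-D3(BJ)/def2-SVP in the gas phase for the ethoxy member, 4.7 kcal/mol, is lower than that for the tert-butyl member, 6.3 kcal/mol.

And where does the step end? At the close of the path, the reaction energy in electronic energy between the separate, relaxed molecules of the two sides at ωB97M-V/def2-TZVP//B3LYP-D3(BJ)/def2-SVP in the gas phase for the tert-butyl member, -94.3 kcal/mol, is higher than that for the ethoxy member, -107.0 kcal/mol.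

What do the two transition states look like? By bond order is meant the Wiberg bond order in the IAO basis, by charge the IAO charge, at B3LYP-D3(BJ)/def2-SVP. The transition state is early in both members, and the two members are about the same in the mean share of their change in bond order that the two forming bonds have made and the synchronicity, all at the transition state.

How evenly do the forming bonds move in the tert-butyl member? At the transition state of the tert-butyl member, C6-C9 and C4-C2 are about equally far along.

What charge sits on the ends of C4-C2, the bond that reaches the changed atom? At C2, the charge on C2 at the transition state of the tert-butyl member, -0.06 e, is more negative than that at the transition state of the ethoxy member, 0.13 e. At C4, the charge on C4 at the transition state of the tert-butyl member, 0.02 e, is more negative than that at the transition state of the ethoxy member, 0.07 e.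

The other forming bond joins the methylene end to the terminal carbon. At C6, the charge on C6 at the transition state of the ethoxy member, -0.27 e, is more negative than that at the transition state of the tert-butyl member, -0.23 e. At C9, the charge on C9 at the transition state of the ethoxy member, -0.38 e, is more negative than that at the transition state of the tert-butyl member, -0.27 e.

Does the charge on C9 go along with the barrier here?

In this pair the lower barrier in electronic energy above the separated molecules at ωB97M-V/def2-TZVP//B3LYP-D3(BJ)/def2-SVP in the gas phase goes with the more negative charge on C9 at the transition state.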